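Three of the five reacting atoms of this step carry a group beyond hydrogen, as the labelled structures show: `COC(=O)[N-:1][N+:2](C)=[CH2:9].N#CC[CH:6]=[CH2:7]>>COC(=O)[N:1]1[N:2](C)[CH2:9][CH2:7][C@@H:6]1CC#N`. The step drawn here, read from left to right, is a 1,3-dipolar cycloaddition of an azomethine imine to an alkene.

The azomethine imine `[CH2:9]=[N+:2](C)[N-:1]C(=O)OC` holds its reacting atoms in a chain of three, N1, N2 and C9. N1 bears the formal negative charge and a methoxycarbonyl group, so the carbonyl carbon of the ester group sits directly on this nitrogen. N2 bears the formal positive charge and a methyl group, and it is double-bonded to C9. C9 is a methylene end with two hydrogens and no other substituent. The alkene `[CH2:7]=[CH:6]CC#N` has its double bond between C6 and C7. C7 is a methylene end with two hydrogens. C6 carries one hydrogen and a cyanomethyl group, in which a methylene carbon stands between C6 and the cyano group.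

Two bonds form between these molecules. C9 and C7 are joined in the new bond C9-C7, which links the two methylene ends. N1 and C6 are joined in the new bond N1-C6, which links the nitrogen bearing the ester group to the carbon bearing the cyanomethyl group. C9-N2 drops to a single bond, and C7-C6 drops to a single bond. Both atom pairs stay bonded, so nothing breaks in this step. The formal charges on N1 and N2 are gone from the drawn product, where both nitrogens are neutral.

The product `COC(=O)[N:1]1[C@@H:6](CC#N)[CH2:7][CH2:9][N:2]1C` is a saturated five-membered ring containing two adjacent nitrogens. Going round it, the atoms run N1, N2, C9, C7 and C6, and C6 is bonded back to N1. In this ring N1 keeps the ester group, N2 keeps the methyl group, and C6 keeps the cyanomethyl group and its one hydrogen. C9 and C7 are ring methylene carbons. C6 is a stereocentre in the drawn product. The ester and cyano groups are drawn alike on both sides of the reaction. The transition state of the step has the endo shape.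

At B3LYP-D3(BJ)/def2-SVP in the gas phase: electronic energies, counted from the complex of the two partners; a bond's progress is the share made of its change in Wiberg bond order between the path's two ends. The step has a barrier of 7.5 kcal/mol and a reaction energy of -45.8 kcal/mol. At the saddle point C9-C7 measures 2.25 Å (bond order 0.35) and N1-C6 measures 2.28 Å (bond order 0.26). The 120 steps of its class, computed alike, have a median of 31% for how far the two forming bonds have come at the saddle point, and eight of ten lie between 27% and 34%; here it is 30% on the mean: this step lies inside that span. These steps split at their median reaction energy, -37.5 kcal/mol: the more downhill half has its saddle points at a median of 31%, the other half at 32%: within a point of each other: in this class the two halves do not part; this step is of the more downhill half. Three classes, computed alike and ordered by their median reaction energies, each with that median and, behind it, the median of how far the bonds have come at its saddle points: this step's class, 120 steps: -37.5 kcal/mol, 31%; a 1,3-dipolar cycloaddition of an azimine to an alkene, 45 steps: -26.9 kcal/mol, 39%; a loss of dihydrogen from a five-membered ring (a 1,4-elimination across the ring), 128 steps: +10.1 kcal/mol, 47%. Within 4 points of the median of this step's class: there lie eight of ten or more of its steps, and so much a next step of the class has to allow for.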